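I begin at the reactant end of the path, with the ring still whole. The step as drawn is `COC(=O)[C:9]1=[C:1]([N+](=O)[O-])[CH2:8][S:3](=O)(=O)[CH2:6]1>>COC(=O)[C:9]([C:1]([N+](=O)[O-])=[CH2:8])=[CH2:6].O=[S:3]=O`. I read the left side atom by atom. The ring has five members. S3 carries two oxygens and binds two methylene carbons, C8 and C6. C8 is joined to C1, and C1 bears the nitro group. C6 is joined to C9, and C9 bears the methyl ester group. C1 and C9 share the one double bond of the ring. So the two sides of the ring carry different groups. The right side holds two molecules: an open chain of four carbons with two double bonds, and the sulfur with its two oxygens, now on its own.

As drawn, from left to right, this step is a cheletropic loss of sulfur dioxide from a 3-sulfolene to a diene.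

I need a measure for the bonds, and I fix it here. By bond order is meant the Wiberg bond order in the IAO basis.

Now I list the changes, one at a time. Two bonds must break, C8-S3 and C6-S3. C8-C1 rises to a double bond. C9-C6 rises to a double bond. C1-C9 drops to a single bond. That list is my map for the rest of the walk.

Four things stay open for me. Where on the path does the transition state lie? How high is it? Do C8-S3 and C6-S3 change together, or one after the other? And how many stages does the path have?

Energies need a convention, and I settle it now: the level is B3LYP-D3(BJ)/def2-SVP in the gas phase and the energies are given in electronic energy, unless something else is named; a barrier is counted from the minimum at the reactant end of the path.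

I go to the top of the climb. Its place comes first. The transition state comes at 46% of the stretch of the path in which the bonds change. Now I set that place against the bonds. Judged by how far the bond changes have come, the transition state is central.

Next comes the height. The climb to the transition state is a barrier in electronic energy above the minimum at the reactant end of the path at B3LYP-D3(BJ)/def2-SVP in the gas phase that comes to 19.9 kcal/mol. Right beside it I set a barrier in electronic energy above the minimum at the reactant end of the path at ωB97M-V/def2-TZVP//B3LYP-D3(BJ)/def2-SVP in the gas phase that comes to 33.7 kcal/mol.

My next stop lies beyond the top of the climb. What is there to see at the two carbon-sulfur contacts?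

At 50% of the stretch of the path in which the bonds change the electronic energy at B3LYP-D3(BJ)/def2-SVP in the gas phase is 19.7 kcal/mol above the minimum at the reactant end of the path, with C8-S3 at 2.35 Å (bond order 0.31), C6-S3 at 2.40 Å (0.28).

Now I take up the question of order. Along the path C6-S3 and C8-S3 change together. Each bond also has its own mark on the path. C8-S3 reaches half of its change at 45% of the stretch of the path in which the bonds change, and C6-S3 reaches half of its change at 42% of that stretch. I go back to the top for one look at the pair. C6-S3 and C8-S3 are about equally far along at the transition state.

That leaves the count of stages, and I answer it plainly. The path runs in one stage.

One stop remains, toward the close of the stretch. What is left between S3 and its two carbons?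

At 97% of the stretch of the path in which the bonds change the electronic energy at B3LYP-D3(BJ)/def2-SVP in the gas phase is 6.9 kcal/mol above the minimum at the reactant end of the path, with C8-S3 at 2.89 Å (bond order 0.04), C6-S3 at 2.96 Å (0.04). At 97% of that stretch the path is not yet at its end: the energy there lies 13.5 kcal/mol above the minimum at the product end of the path. The step as a whole carries a reaction energy of -6.6 kcal/mol in electronic energy between the minima at the two ends of the path at B3LYP-D3(BJ)/def2-SVP in the gas phase. The def2-SVP basis is too small for the bonds of oxidised sulfur. For steps of this kind the more reliable ωB97M-V/def2-TZVP puts the reaction energy about 13 kcal/mol higher than B3LYP-D3(BJ)/def2-SVP does, which would make it about +6 kcal/mol for this step. In electronic energy the step is therefore uphill, not downhill.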